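In `C[C@@H:2]1[CH:8]=[C:5](c2ccc(F)cc2)[CH2:6][N:1]=[N:3]1` a methyl group sits on C2, which is bonded to N3 of the azo unit. A fluorophenyl group sits on C5, a hydrogen on its double-bond partner C8, and C6 is a methylene group bonded to N1. The ring has six atoms.

What happens to this ring? The step as drawn is `C[C@@H:2]1[CH:8]=[C:5](c2ccc(F)cc2)[CH2:6][N:1]=[N:3]1>>C/[CH:2]=[CH:8]\[C:5](c1ccc(F)cc1)=[CH2:6].[N:1]#[N:3]`.

As drawn, from left to right, this step is a retro-Diels-Alder loss of dinitrogen from a 3,6-dihydropyridazine to a diene.

The drawing fixes the bond changes. C2-N3 and C6-N1 break, C2-C8 and C5-C6 rise to double bonds, C8-C5 drops to a single bond, and N1-N3 becomes the triple bond of dinitrogen.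

What should the structures promise for the energy? The forecaster reasoned that both carbon-nitrogen bonds would break in concert at a single saddle point. It reasoned that partial triple-bond formation would already stabilise that saddle point. The forecaster expected the methyl group on C2 to weaken C2-N3 and the aryl group on C5 to help the developing conjugation. Both effects should lower the barrier relative to the bare ring. The forecaster reasoned that the new triple bond would drive the step downhill and that a diene conjugated with the fluorophenyl ring would add to that.

How high, then, is the climb? Energies are given in electronic energy at ωB97M-V/def2-TZVP//B3LYP-D3(BJ)/def2-SVP in the gas phase, unless something else is named, and a barrier is counted from the reactant at its lowest located minimum. The calculation finds an 18.2 kcal/mol barrier in electronic energy above the reactant at its lowest located minimum at ωB97M-V/def2-TZVP//B3LYP-D3(BJ)/def2-SVP in the gas phase. The blind forecast of 30.0 kcal/mol for the barrier in electronic energy above the reactant at its lowest located minimum at ωB97M-V/def2-TZVP//B3LYP-D3(BJ)/def2-SVP in the gas phase came out 11.8 kcal/mol too high.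

What does the same saddle point give at other levels? The barrier in electronic energy above the reactant at its lowest located minimum in the gas phase, always with the saddle point and the minima on both sides as optimised at B3LYP-D3(BJ)/def2-SVP, comes to 14.4 kcal/mol at B3LYP-D3(BJ)/def2-SVP, 13.3 kcal/mol at B3LYP-D3(BJ)/6-31G(d), 16.8 kcal/mol at M06-2X/6-311+G(d,p), 20.4 kcal/mol at ωB97X-D/def2-SVP and 18.2 kcal/mol at ωB97M-V/def2-TZVP.

Taking these levels one at a time, set against B3LYP-D3(BJ)/def2-SVP, B3LYP-D3(BJ)/6-31G(d)//B3LYP-D3(BJ)/def2-SVP lowers the barrier, counted from the reactant at its lowest located minimum, by 1.1 kcal/mol, both in electronic energy in the gas phase. Next, set against B3LYP-D3(BJ)/def2-SVP, M06-2X/6-311+G(d,p)//B3LYP-D3(BJ)/def2-SVP raises the barrier, counted from the reactant at its lowest located minimum, by 2.4 kcal/mol, both in electronic energy in the gas phase. The third comparison is this: set against B3LYP-D3(BJ)/def2-SVP, ωB97X-D/def2-SVP//B3LYP-D3(BJ)/def2-SVP raises the barrier, counted from the reactant at its lowest located minimum, by 6.1 kcal/mol, both in electronic energy in the gas phase.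

What happens once a continuum surrounds the molecules? For one solvent, going from the gas phase to a conductor-like polarizable continuum model of toluene at B3LYP-D3(BJ)/def2-SVP, in electronic energy, raises the barrier, counted from the reactant at its lowest located minimum, by 1.2 kcal/mol, and going from the gas phase to the SMD (solvation model based on density) continuum model of toluene at B3LYP-D3(BJ)/def2-SVP, in electronic energy, raises the barrier, counted from the reactant at its lowest located minimum, by 1.6 kcal/mol. For the other, going from the gas phase to a conductor-like polarizable continuum model of acetonitrile at B3LYP-D3(BJ)/def2-SVP, in electronic energy, raises the barrier, counted from the reactant at its lowest located minimum, by 2.2 kcal/mol, and going from the gas phase to the SMD (solvation model based on density) continuum model of acetonitrile at B3LYP-D3(BJ)/def2-SVP, in electronic energy, raises the barrier, counted from the reactant at its lowest located minimum, by 3.0 kcal/mol.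

Where does the step lead? The path ends with a reaction energy of -34.1 kcal/mol in electronic energy between the minima at the two ends of the path at ωB97M-V/def2-TZVP//B3LYP-D3(BJ)/def2-SVP in the gas phase. The geometry's own level gives a reaction energy of -29.5 kcal/mol in electronic energy between the minima at the two ends of the path at B3LYP-D3(BJ)/def2-SVP in the gas phase. The separated products show a reaction energy of -33.1 kcal/mol in electronic energy between the separate, relaxed molecules of the two sides at ωB97M-V/def2-TZVP//B3LYP-D3(BJ)/def2-SVP in the gas phase. The blind forecast of -47.0 kcal/mol for the reaction energy in electronic energy between the separate, relaxed molecules of the two sides at ωB97M-V/def2-TZVP//B3LYP-D3(BJ)/def2-SVP in the gas phase came out 13.9 kcal/mol too low.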